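`C[C@H:9]1[CH:3]=[C:5](c2ccc(C(F)(F)F)cc2)[CH2:8][C:1](=O)[O:6]1>>C/[CH:9]=[CH:3]/[C:5](c1ccc(C(F)(F)F)cc1)=[CH2:8].O=[C:1]=[O:6]`

`C[C@@H:9]1[CH:3]=[C:5](Br)[CH2:8][C:1](=O)[O:6]1>>C/[CH:9]=[CH:3]/[C:5](Br)=[CH2:8].O=[C:1]=[O:6]`

One class holds both reactions shown: taken from left to right as drawn, either one is a retro-hetero-Diels-Alder loss of carbon dioxide from a 3,6-dihydro-2-pyranone to a diene.

Same in both: the left-hand side is one molecule, a six-membered ring with one ring oxygen and a methyl group on it, and the right-hand side is two molecules, an open-chain diene and carbon dioxide. Round the ring as drawn: C1 carries the carbonyl oxygen and is bonded to O6 and C8, C8 is bonded to C5, C5 is doubly bonded to C3, C3 is bonded to C9, and C9, which bears the methyl, is bonded to O6. Two bonds break, the same two in both reactions: C8-C1 and C9-O6. The right-hand side joins no pair of atoms that is unbonded on the left. What it has instead are double bonds: C8-C5 rises to a double bond, C3-C9 rises to a double bond, and O6-C1 rises to a double bond. C5-C3 drops to a single bond. The diene is the chain C8, C5, C3, C9, with a methylene end at C8 and the methyl on C9; C1 and its two oxygens are the carbon dioxide.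

The one group that changes sits on C5: the 4-(trifluoromethyl)phenyl ring in the 4-(trifluoromethyl)phenyl member, a bromine atom in the bromo member. On the left-hand side, C5 is a ring carbon of the double bond, so the group stands on an atom whose bonds change, and next to C8, one end of the broken C8-C1 bond. On the right-hand side it stands on C5 as an inner carbon of the diene, bonded to C8 and C3. The trifluoromethyl group itself is further off, at the far end of the phenyl ring.

What is compared throughout is the reaction energy at B3LYP-D3(BJ)/def2-SVP in the gas phase; which member has the lower, that is the more negative, reaction energy is said only for differences above 1.0 kcal/mol; either member's reaction energy is a difference between the separate, relaxed molecules of the two sides: right-hand side less left-hand side; structures are not part of the comparison: reactants and products are those of B3LYP-D3(BJ)/def2-SVP, and so are the harmonic frequencies; the zero-point-corrected energy of a molecule is its electronic energy together with what its harmonic vibrations hold at absolute zero. Taken in electronic energy, the reaction energy is 4.1 kcal/mol in the 4-(trifluoromethyl)phenyl member's case and 2.2 kcal/mol in the bromo member's; the bromo member's reaction energy is the lower of the two, by 1.9 kcal/mol. For the reaction energy in the zero-point-corrected energy the calculation returns 0.3 kcal/mol for the 4-(trifluoromethyl)phenyl member and -1.5 kcal/mol for the bromo member: the bromo member is lower in reaction energy by 1.8 kcal/mol. Subtracting the 4-(trifluoromethyl)phenyl member's reaction energy from the bromo member's gives the energy of a formal exchange: the bromo member's reaction forwards, the 4-(trifluoromethyl)phenyl member's backwards. On going from electronic energy to the zero-point-corrected energy the reaction energy of the 4-(trifluoromethyl)phenyl member shifts by -3.8 kcal/mol, the one of the bromo member by -3.7 kcal/mol; the difference was -1.9 kcal/mol and becomes -1.8 kcal/mol: a change of 0.1 kcal/mol. For this class the count runs over 300 pairs, which draw on 247 reactions: the median sizes are 3.7 kcal/mol for the shift of a reaction energy and 0.1 kcal/mol for the change of a difference; in eight pairs out of ten the change stays at 0.3 kcal/mol or less; a lower member is named in electronic energy in 215 pairs; in the zero-point-corrected energy that member stays lower in 206, gives way in none, and the call is too close in 9; this pair was itself counted for the class. If a pair is a new one of this class, carry the difference in electronic energy over unchanged; eight times out of ten the difference in the zero-point-corrected energy lies within 0.3 kcal/mol of that; the lower member stays the lower in 206 of 215 pairs that can be ranked; one reaction energy alone shifts by 3.7 kcal/mol in the median, at least double the 0.1 kcal/mol of a difference; the accuracy of the harmonic treatment is not what these counts test. Held against that rule, this pair's difference changes by 0.1 kcal/mol, within the rule's 0.3 kcal/mol; and the bromo member keeps the lower reaction energy from electronic energy to the zero-point-corrected energy.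

How often such an estimate holds was counted on some computed cases of the class; for further cases it may hold less often.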